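What is joined to what in `C[C:6]#[N+:3][O-:7].COC[C:5]#[CH:8]>>COC[c:5]1[o:7][n:3][c:6](C)[cH:8]1`? That was the forecaster's first thought on seeing the structures.

As drawn, from left to right, this step is a 1,3-dipolar cycloaddition of a nitrile oxide to an alkyne.

Partner A is `C[C:6]#[N+:3][O-:7]`, which bears N3, C6 and O7, and partner B is `[CH:8]#[C:5]COC`, which bears C5 and C8.

The drawing settles a few things before any energy enters. C6 carries a methyl group, C5 carries a methoxymethyl group, and C8 is the terminal alkyne carbon. Two bonds form, C6-C8 and O7-C5. The drawn product holds a ring of five atoms.

From there the forecaster had to reason without a single computed value. The forecaster judged that neither the methyl group nor the methoxymethyl group would be strongly activating. It expected a barrier typical of an unactivated pair, counted from the complex of the two partners. The forecaster reasoned that both forming bonds would stay long at the transition state and that the alkyne would be only mildly bent. It concluded that the transition state would be reactant-like and early. It expected C6-C8 to be the shorter of the two forming bonds, because it pictured C8 as the nucleophilic end reaching the electrophilic nitrile carbon C6.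

A sceptic begins with the object itself, and the first thing to ask is whether a saddle point exists on this path. The optimised structure has a single imaginary frequency of 441i cm-1. Does anything sit between the two ends of the path, then, such as an intermediate? Along the path the bonds change in one stage.

Where do the two forming bonds stand at that saddle point? The carbon end shows a C6-C8 distance of 2.20 Å at the transition state; the forecast of 2.18 Å for C6-C8 came out 0.02 Å too short, which counts as a hit. The oxygen end shows an O7-C5 distance of 2.39 Å. The forecast of 2.40 Å for O7-C5 came out 0.01 Å too long, which counts as a hit.

A distance means little until it has a reference. What do the same pairs of atoms measure once the ring has closed? The far end of the path has a C6-C8 distance of 1.43 Å at the product end of the path and an O7-C5 distance of 1.34 Å.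

Which pairing of frontier orbitals lies closer in energy? The gap from the HOMO of partner B to the LUMO of partner A at B3LYP-D3(BJ)/def2-SVP, 8.1 eV, is larger than the gap from the HOMO of partner A to the LUMO of partner B at B3LYP-D3(BJ)/def2-SVP, 7.4 eV.

Now comes the cost, and its terms have to be fixed before any figure means anything: what follows is free energy (low modes after Grimme, 1 M) at ωB97M-V/def2-TZVP on geometries from B3LYP-D3(BJ)/def2-SVP in the gas phase, with each barrier counted from the complex of the two partners, wherever nothing else is named. How does the climb divide between deforming each partner and the contact between them? The 16.2 kcal/mol of electronic energy to distort partner A, the 5.2 kcal/mol of electronic energy to distort partner B and the electronic interaction energy of -12.1 kcal/mol between them add up to the barrier of 9.3 kcal/mol in electronic energy above the separated molecules at B3LYP-D3(BJ)/def2-SVP in the gas phase.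

That split still leaves open the question that matters here: how high is the climb from the complex, once free energy is counted? The calculation arrives at a barrier that comes to 19.0 kcal/mol above the complex of the two partners, in free energy (low modes after Grimme, 1 M) at ωB97M-V/def2-TZVP//B3LYP-D3(BJ)/def2-SVP in the gas phase. The blind forecast of 17.0 kcal/mol for the barrier in free energy (low modes after Grimme, 1 M) above the complex of the two partners at ωB97M-V/def2-TZVP//B3LYP-D3(BJ)/def2-SVP in the gas phase came out 2.0 kcal/mol too low, which counts as a hit.

What waits at the far end of the path? The step closes with a reaction energy that comes to -74.1 kcal/mol between the minima at the two ends of the path, in free energy (low modes after Grimme, 1 M) at ωB97M-V/def2-TZVP//B3LYP-D3(BJ)/def2-SVP in the gas phase.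

One question remains, and distances alone cannot settle it: how far have the bonds come at the saddle point? Bond orders are the second measure, and their terms come first: the charges are IAO charges and the bond orders are of Wiberg's kind, in the IAO basis, at B3LYP-D3(BJ)/def2-SVP. The forming bonds stand at a C6-C8 bond order of 0.27 at the transition state and an O7-C5 bond order of 0.18. And the bonds already drawn in the partners? There the structure shows an N3-O7 bond order of 1.41, a C6-N3 bond order of 2.14 and a C8-C5 bond order of 2.61. C6-C8 has covered 22% of the way to its product bond order, and O7-C5 has covered 15% of the way to its product bond order. The two forming bonds have made 18% of their change in bond order on average. The blind forecast that the transition state would be early holds: the saddle point is early.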